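`C=CC[N+:8](=[CH2:1])[O-:7].Cl[C:5]#[CH:2]>>C=CC[N:8]1[CH2:1][CH:2]=[C:5](Cl)[O:7]1`

`C=CC[N+:8](=[CH2:1])[O-:7].C[C:5]#[CH:2]>>C=CC[N:8]1[CH2:1][CH:2]=[C:5](C)[O:7]1`

The two reactions shown share their class: either one, taken from left to right as drawn, is a 1,3-dipolar cycloaddition of a nitrone to an alkyne.

The chloro member and the methyl member differ in the group on C5: a chlorine atom in the chloro member, a methyl group in the methyl member. The left-hand side of each reaction holds two molecules: the nitrone, with N8 doubly bonded to C1 and formal charges on N8 and O7, and the alkyne, with a triple bond between C2 and C5. The right-hand side holds one molecule with a five-membered ring of N8, C1, C2, C5 and O7, free of formal charges. Its new bonds are C1-C2 and O7-C5. C1-N8 drops to a single bond, and C2-C5 stands there as a double bond. No connection between atoms is gone. The changed group sits directly on C5, an atom whose bonds change, on both sides: on the alkyne carbon at the left, on the ring carbon bonded to O7 at the right.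

Right-hand side less left-hand side, taken between the separate, relaxed molecules of the two sides: that is either member's reaction energy; lower means further towards the negative; at 1.0 kcal/mol or less apart, two reaction energies are too close to call; structures are not part of the comparison: reactants and products are the gas-phase ones in both media; the reaction energies compared are electronic ones, from the single level B3LYP-D3(BJ)/def2-SVP. The chloro member has a reaction energy of -55.7 kcal/mol in the gas phase, the methyl member one of -51.6 kcal/mol: a difference of 4.1 kcal/mol, and the chloro member lies lower. In a conductor-like polarizable continuum model of acetonitrile the chloro member shows a reaction energy of -51.0 kcal/mol, the methyl member one of -46.1 kcal/mol, so that the chloro member lies 4.9 kcal/mol lower. The difference, the methyl member's reaction energy less the chloro member's, is itself a reaction energy: that of a formal exchange, the methyl member's reaction run forwards and the chloro member's run backwards. Between the gas phase and the conductor-like model of acetonitrile the shifts in reaction energy are +4.7 kcal/mol for the chloro member, +5.5 kcal/mol for the methyl member; the difference reads +4.1 kcal/mol in the gas phase and +4.9 kcal/mol in the conductor-like model of acetonitrile and so changes by 0.8 kcal/mol. For this class the count runs over 301 pairs, which draw on 307 reactions: signs aside, the median is 5.4 kcal/mol for a reaction energy's shift and 0.4 kcal/mol for a difference's change, and 1.0 kcal/mol bounds the change in eight pairs out of ten; a lower member can be named in the gas phase in 193 pairs: in the conductor-like model of acetonitrile the same member is lower in 174, the other in none, and the call is too close in 19; this pair was itself counted. On a further pair from this class, carry the difference in the gas phase over unchanged; eight times out of ten the difference in the conductor-like model of acetonitrile lies within 1.0 kcal/mol of that; the lower member stays the lower in 174 of 193 pairs that can be ranked; single reaction energies are shifted at least twice as much, 5.4 kcal/mol against 0.4 kcal/mol in the median; the accuracy of the continuum model is not what these counts test. For this pair the rule is off by 0.8 kcal/mol, a miss within the 1.0 kcal/mol that covers eight pairs in ten; the ranking is the same both times: the chloro member lies lower in the gas phase and in the conductor-like model of acetonitrile.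

How often such an estimate holds was counted on some computed cases of the class; for further cases it may hold less often.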